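The cyclopropyl member, then the 3-furyl member: `C1C[C:9]([CH-:1][N+:6](C2CC2)=[CH2:8])=[C:5]([CH3:7])C1>>C1C/[C:9](=[CH:1]/[N:6](C2CC2)[CH3:8])[C:5](=[CH2:7])C1` and `c1cc([N+:6](=[CH2:8])[CH-:1][C:9]2=[C:5]([CH3:7])CCC2)co1>>c1cc([N:6]([CH3:8])/[CH:1]=[C:9]2/CCC[C:5]2=[CH2:7])co1`.

The pair shown is made of two reactions of a single class: each time, from left to right as drawn, a [1,6] shift of hydrogen from a methyl group, cis to the dipole on the far carbon of the vinyl group, to the methylene end of a vinyl azomethine ylide, giving an N-methyl-1-aminodiene.

One hydrogen changes carbon: H7-C8 forms and H7-C7 breaks, in both members alike. Note the two ends. On the left-hand side of each member, N6 carries a formal plus charge and is double-bonded to the methylene carbon C8, while C1 carries a formal minus charge and is bonded to C9. C9 and C5 are the double-bonded pair of a five-membered carbon ring, and C5 bears the methyl carbon C7. The right-hand side has no formal charges: C8 is a methyl carbon on N6, and C7 is a methylene carbon on the ring. The other bonds follow from the drawing. C7-C5 rises to a double bond and C9-C1 rises to a double bond; C5-C9 drops to a single bond and N6-C8 drops to a single bond. The one group that differs is the substituent on N6: a cyclopropyl ring in the cyclopropyl member, a 3-furyl ring in the 3-furyl member. On both sides that group is bonded directly to N6, an atom whose bonds change, and C8 and C1 are the neighbours of N6. C9, C5 and C7 lie further off.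

A reaction energy is, for both members, the difference between the reactant and the product, each at its lowest located minimum, left-hand side subtracted from right-hand side; which member has the lower, that is the more negative, reaction energy is said only for differences above 1.0 kcal/mol; neither the kind of energy nor the medium changes: each number is an electronic reaction energy in the gas phase; the same structures, those optimised at B3LYP-D3(BJ)/def2-SVP, are used at both levels.

The cyclopropyl member has a reaction energy of -21.6 kcal/mol at B3LYP-D3(BJ)/def2-SVP, the 3-furyl member one of -24.2 kcal/mol: the 3-furyl member is lower in reaction energy by 2.6 kcal/mol.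

At ωB97M-V/def2-TZVP the reaction energy of the cyclopropyl member is -27.1 kcal/mol and that of the 3-furyl member -28.6 kcal/mol; the two differ by 1.5 kcal/mol, with the 3-furyl member the lower.

The 3-furyl member's reaction energy less the cyclopropyl member's equals the energy of an exchange on paper, in which the 3-furyl member's reaction runs forwards and the cyclopropyl member's backwards.

The step from B3LYP-D3(BJ)/def2-SVP to ωB97M-V/def2-TZVP changes the reaction energy of the cyclopropyl member by -5.5 kcal/mol and that of the 3-furyl member by -4.4 kcal/mol; the difference was -2.6 kcal/mol and becomes -1.5 kcal/mol: a change of 1.1 kcal/mol.

For 58 counted pairs from 63 reactions of the class, signs aside, the median is 4.7 kcal/mol for a reaction energy's shift and 0.6 kcal/mol for a difference's change, and 1.1 kcal/mol bounds the change in eight pairs out of ten; for the 51 pairs that can be ranked at B3LYP-D3(BJ)/def2-SVP, the ranking at ωB97M-V/def2-TZVP is the same in 48, reversed in none and too close to call in 3; the pairs counted for the class include this pair.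

If a further pair from the class is to be judged, the difference at ωB97M-V/def2-TZVP can be put equal to the one at B3LYP-D3(BJ)/def2-SVP, a rule that is off by 1.1 kcal/mol or less eight times out of ten; the ranking is kept in 48 of 51 ranked pairs; for a single reaction energy the median shift is 4.7 kcal/mol: at least twice a difference's 0.6 kcal/mol; agreement between the two settings is counted; the accuracy of either level is a separate matter.

For this pair the rule is off by 1.1 kcal/mol, a miss within the 1.1 kcal/mol that covers eight pairs in ten; and the 3-furyl member keeps the lower reaction energy from B3LYP-D3(BJ)/def2-SVP to ωB97M-V/def2-TZVP.

How often such an estimate holds was counted on some computed cases of the class; for further cases it may hold less often.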